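Notes to self on one step: `C[N:6](O)[C:1](N)=O.C[CH:9](C)[CH3:3]>>C[C:9](C)=[CH2:3].C[NH:6]O.N[CH:1]=O`.

On seeing the structures, the forecaster thought that both carbon-hydrogen bonds to be broken would be ordinary alkane bonds with no activation. The forecaster expected N6-C1 to be costly to break because the carbonyl group and the second amino group would strengthen it, but was mistaken about that amino group, which instead competes with N6 for donation into the carbonyl group. It thought the hydroxyl group would weaken the donation from N6 a little and make N6 a fair proton acceptor. It reasoned that H3 would have to reach C1 like a hydride arriving at an electron-rich carbonyl carbon, which would be unfavourable. The forecaster judged that dehydrogenating the alkane would be strongly uphill and that cleaving the other molecule would pay nothing back. So the whole step should be clearly uphill, and the forecaster inferred a barrier figure from that cyclic, unactivated picture. The transition state should then resemble the products and should be late. The forecaster expected C3-H3 to be stretched somewhat past the midpoint of the transfer, and it expected H3-C1 to be already fairly short.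

Back to the drawing before any numbers. C1 carries the carbonyl oxygen and an amino group and is bonded to N6. N6 also carries a methyl group and a hydroxyl group. C9 carries H9, two methyl groups and C3, and C3 is a third methyl carbon that carries H3. Two bonds form, H3-C1 and H9-N6. Three bonds break: C3-H3, C9-H9 and N6-C1. C9-C3 rises to a double bond. At the transition state the reacting atoms form a ring of six atoms: C3, H3, C1, N6, H9 and C9.

Partner A is `C[CH:9](C)[CH3:3]`, which bears C9, C3, H3 and H9, and partner B is `C[N:6](O)[C:1](N)=O`, which bears C1 and N6.

Energies next: barriers are counted from the separated molecules; unless something else is named they are given in electronic energy, in the gas phase, at ωB97M-V/def2-TZVP//B3LYP-D3(BJ)/def2-SVP. Between the two sides stands a 36.1 kcal/mol reaction energy in electronic energy between the separate, relaxed molecules of the two sides at ωB97M-V/def2-TZVP//B3LYP-D3(BJ)/def2-SVP in the gas phase. Over the saddle point the calculation gives a barrier of 91.2 kcal/mol in electronic energy above the separated molecules at ωB97M-V/def2-TZVP//B3LYP-D3(BJ)/def2-SVP in the gas phase. The blind forecast of 66.0 kcal/mol for the barrier in electronic energy above the separated molecules at ωB97M-V/def2-TZVP//B3LYP-D3(BJ)/def2-SVP in the gas phase lies 25.2 kcal/mol under the calculated value.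

Now the saddle point itself. It has a single imaginary frequency of 1588i cm-1, and the path has a single stage.

Geometry, one bond at a time. The bond that gives up H3 starts as C3-H3 at 1.10 Å at the reactant end of the path and reaches C3-H3 at 1.37 Å at the transition state. The forecast of 1.42 Å for C3-H3 is 0.05 Å longer than the calculated value and counts as a hit.

For the new bond to H3, the optimised structures have H3-C1 at 1.11 Å at the product end of the path and H3-C1 at 1.35 Å at the transition state. The forecast of 1.38 Å for H3-C1 is 0.03 Å longer than the calculated value and counts as a hit.

The other hydrogen comes next, with C9-H9 at 1.11 Å at the reactant end of the path and C9-H9 at 1.49 Å at the transition state. The carbon-nitrogen bond runs from N6-C1 at 1.38 Å at the reactant end of the path to N6-C1 at 1.56 Å at the transition state. N6-C1 makes up 0% of the stretching of the several forming and breaking bonds in the imaginary mode, and H3-C1 makes up 26% of the stretching of the several forming and breaking bonds in the imaginary mode.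

Then the electronic side of things. Definitions first: by bond order is meant the Wiberg bond order in the IAO basis, by charge the IAO charge, at B3LYP-D3(BJ)/def2-SVP. Looking at the two hydrogens in turn, the bond order of H3-C1 at the transition state, 0.45, is smaller than that of H9-N6, 0.55, and the bond order of C3-H3 at the transition state, 0.47, is larger than that of C9-H9, 0.32. On the frontier orbitals, the gap from the HOMO of partner B to the LUMO of partner A at B3LYP-D3(BJ)/def2-SVP, 7.4 eV, is smaller than the gap from the HOMO of partner A to the LUMO of partner B at B3LYP-D3(BJ)/def2-SVP, 9.4 eV. Partner A has given up 0.16 e of charge at the transition state, and partner B has taken up 0.16 e of charge at the transition state.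

Last question: how far has each bond come? N6-C1 has made 31% of its change in bond order at the transition state, and along the path N6-C1 lags behind H3-C1. H3-C1 has made 50% of its change in bond order at the transition state, and C3-H3 has made 52% of its change in bond order. On average the several forming and breaking bonds stand at 52% of their change in bond order. The blind forecast that the transition state would be late does not hold: this is a central transition state.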